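The drawn structures set the question: `C1=CC[CH2:2]CC/C1=C\[C@]1(C(O)=C(C)C(S1)=O)C.C1(c2ccccc2C(=O)[N:3]1[O:1])=O>>C1=CC[CH:2]CC/C1=C\[C@@]1(SC(=O)C(C)=C1O)C.O=C1c2ccccc2C([N:3]1[OH:1])=O`. The substrate holds a five-membered ring with a sulfur atom, a carbonyl group and a hydroxyl group on a ring double bond. A single alkene carbon links that ring to a seven-membered carbocycle through a double bond, and the carbocycle holds a second double bond inside the ring. C2 lies in the seven-membered ring, carries H2 and one further hydrogen, and has a methylene group on each side. In the phthalimide oxyl, O1 sits on N3, and N3 lies between the two carbonyl groups of a five-membered imide ring fused to a benzene ring. On the product side, the former H2 sits on O1 and C2 is drawn as a carbon radical. C2-H2 breaks and H2-O1 forms.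

In kind, the step is a hydrogen atom transfer to the phthalimide N-oxyl radical.

The forecaster saw the drawings, the bonds that change, the method and what was asked, and no number. The forecaster reasoned that C2 was a plain secondary ring methylene one carbon beyond the allylic position. The new radical at C2 should have no overlap with the ring alkene or the exocyclic diene. The forecaster judged the carbon-hydrogen bond at C2 to be strong. The forecaster reasoned that the new oxygen-hydrogen bond would be noticeably weaker because the radical at O1 was stabilised by delocalisation over nitrogen and oxygen. The step should therefore be clearly uphill, which would place the transition state late. The forecaster expected partial charge transfer out of the carbon-hydrogen bond to moderate the barrier. Loss of zero-point energy in the stretching mode should lower the electronic barrier. The forecaster reasoned that the entropy change would raise it only slightly. The transition state should then have H2 beyond the midpoint, with C2-H2 stretched and H2-O1 short.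

Turning to the calculation, the measure is gas-phase free energy (low modes treated after Grimme, 298 K, 1 atm), from the partners' complex. A neural network potential named OrbMol v2 provided both energies and geometries. The potential imitates ωB97M-V/def2-TZVPD. A small network trained on related steps at the potential's target DFT level corrected each electronic energy. The step carries a 14.9 kcal/mol reaction energy from one end of the path to the other, with the products together as one complex. For the transition state the computation gives a barrier of 22.2 kcal/mol. The blind guess of 16.5 kcal/mol for the barrier ended up 5.7 kcal/mol too low. Just one starting arrangement and conformer of the partners was followed.

At the carbon, the reactant has C2-H2 of length 1.09 Å in the path's first minimum, and the transition state shows C2-H2 measuring 1.31 Å at the saddle. The guess of 1.33 Å for C2-H2 turned out 0.02 Å too long. Across the three structures, the bond from O1 to N3 appears as N3-O1 measuring 1.25 Å at the reactant end of the path, N3-O1 measuring 1.33 Å in the transition structure and N3-O1 measuring 1.36 Å at the product end. At the oxygen, the product has an H2-O1 separation of 0.98 Å at the path's product end, and the transition state shows H2-O1 at 1.22 Å in the transition state. The guess of 1.18 Å for H2-O1 was 0.04 Å too short. Not drawn is a hydrogen bond at all three points, from a hydroxyl hydrogen that stays on its atom to a carbonyl oxygen (two bonds from N3). The correction enters the electronic energy only, and the thermal terms are the potential's own.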